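Look at the drawing with me, and begin with what sits on the reacting atoms: `CC(=O)[N-:9][N+:6](C)=[CH2:7].C=CC[CH:3]=[CH2:2]>>C=CC[C@H:3]1[CH2:7][N:6](C)[N:9](C(C)=O)[CH2:2]1`. On the left, N9 carries an acetyl group and N6 a methyl group, while C7 is a bare methylene end. On the other partner, C3 carries an allyl group and one hydrogen, and C2 is again a methylene end. The step drawn here, read from left to right, is a 1,3-dipolar cycloaddition of an azomethine imine to an alkene.

What are the two molecules, then? The first, `[CH2:7]=[N+:6](C)[N-:9]C(C)=O`, is neutral overall with two formal charges: minus on N9 and plus on N6, and N6 is double-bonded to C7. The second, `C=CC[CH:3]=[CH2:2]`, is a diene with two terminal double bonds and one methylene between them; its C3-C2 double bond is the one that reacts. What do you get on the right? The product, `C=CC[C@H:3]1[CH2:7][N:6](C)[N:9](C(C)=O)[CH2:2]1`, is a five-membered ring with two neighbouring nitrogens and no formal charge. Which bonds are new? C7-C3 forms, and N9-C2 forms. Which are gone? C7-N6 drops to a single bond, and C3-C2 drops to a single bond. C3 is a stereocentre in the product, drawn with one configuration.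

By reaction energy is meant the difference between the separate, relaxed molecules of the two sides; only the level of the energy changes: the geometries are those of B3LYP-D3(BJ)/def2-SVP; the energies are electronic, in the gas phase. The reaction energy of this step is -48.2 kcal/mol at B3LYP-D3(BJ)/def2-SVP, -40.0 kcal/mol at B3LYP-D3(BJ)/def2-TZVP: a shift of +8.2 kcal/mol. Within the class, over 238 counted steps, the same change of level shifts the reaction energy by +8.8 kcal/mol in the median, by +8.0 kcal/mol to +10.1 kcal/mol in eight of ten; this step, one of those counted, lies inside that span. With a further step of this class in hand, the estimate of the reaction energy at B3LYP-D3(BJ)/def2-TZVP is the value at B3LYP-D3(BJ)/def2-SVP plus 8.8 kcal/mol, with a margin of 1.3 kcal/mol, that span's farthest reach from its median; what the margin covers is the shift's spread among the counted steps, not the error of either level. On this step: -48.2 kcal/mol plus 8.8 kcal/mol gives -39.4 kcal/mol; the calculation at B3LYP-D3(BJ)/def2-TZVP has -40.0 kcal/mol; the difference, 0.6 kcal/mol, is inside the margin.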